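What could a forecaster see here, and what could it not? It could see the structures and which bonds change. It could see no barrier, no bond length and no bond order from the calculation. The step as drawn is `COC(=O)[C@@]1(SC)C[C@H:1]2[N:3]=[N:4][C@:2]1(C)[N:8]=[N:6]2>>COC(=O)[C@@]1(SC)C[CH:1]=[N:3][N:4]=[C:2]1C.[N:6]#[N:8]`. The step drawn here, read from left to right, is a retro-Diels-Alder loss of dinitrogen from the bicyclic adduct of an azine and an alkene.

What can be read from the drawing alone? C1 and C2 are joined by three bridges: one through N3 and N4, one through N6 and N8, and one through a methylene group and a carbon that bears the ester group and a sulfur-bound methyl group. C2 also carries a methyl group, and C1 carries a hydrogen. Two bonds break, C2-N8 and N6-C1, so N6 and N8 leave as dinitrogen. C1-N3 and C2-N4 rise to double bonds, N6-N8 rises to a triple bond, and N3-N4 drops to a single bond. The drawing settles none of the three open questions: how high the barrier is, how far each breaking bond stretches, and where on the path the saddle point lies.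

The forecaster thought this loss of dinitrogen should rank among the easy fragmentations. It expected a barrier beneath that of a comparable bicycle made of carbon alone, and it guessed one figure for that barrier. The forecaster reasoned that the substituted C2 should carry developing radical or cationic character better than C1. It concluded that C2-N8 should run ahead and be the longer bond at the transition state, with N6-C1 lagging, and it guessed one length for each. The forecaster reasoned that a strongly exergonic step should have a transition state close to the reactant, so the forecaster judged the position to be early.

Before any energy can be quoted, what kind of energy is it, and counted from where? What follows is free energy (low modes after Grimme, 1 atm) at ωB97M-V/def2-TZVP on geometries from B3LYP-D3(BJ)/def2-SVP in the gas phase wherever nothing else is named, with each barrier counted from the minimum at the reactant end of the path. How high, then, is the climb? The calculation gives a 9.5 kcal/mol barrier in free energy (low modes after Grimme, 1 atm) above the minimum at the reactant end of the path at ωB97M-V/def2-TZVP//B3LYP-D3(BJ)/def2-SVP in the gas phase. The blind forecast of 24.0 kcal/mol for the barrier in free energy (low modes after Grimme, 1 atm) above the minimum at the reactant end of the path at ωB97M-V/def2-TZVP//B3LYP-D3(BJ)/def2-SVP in the gas phase was 14.5 kcal/mol too high. The step as a whole comes with a reaction energy in free energy (low modes after Grimme, 1 atm) between the minima at the two ends of the path at ωB97M-V/def2-TZVP//B3LYP-D3(BJ)/def2-SVP in the gas phase that comes to -48.0 kcal/mol.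

Next come the two breaking bonds, and each needs two numbers: where it starts and where it stands at the saddle point. The optimised structures have C2-N8 at 1.50 Å at the reactant end of the path, and then C2-N8 at 1.83 Å at the transition state. The forecast of 2.15 Å for C2-N8 was 0.32 Å too long. The other breaking bond starts from N6-C1 at 1.48 Å at the reactant end of the path and then stands at N6-C1 at 1.79 Å at the transition state. The forecast of 1.95 Å for N6-C1 was 0.16 Å too long. Set side by side, C2-N8 at the transition state, 1.83 Å, is longer than N6-C1, 1.79 Å.

A length alone does not tell how much of a bond is gone, so a second measure is needed. By bond order is meant the Wiberg bond order in the IAO basis, by charge the IAO charge, at B3LYP-D3(BJ)/def2-SVP. For the two breaking bonds, the bond order of C2-N8 at the transition state, 0.55, and that of N6-C1, 0.59, are about the same. How do the bonds that stay in the molecule look at that same point? The saddle point shows a bond order of 1.24 for C2-N4 at the transition state, a bond order of 1.26 for C1-N3 and a bond order of 1.56 for N3-N4. The departing nitrogen pair has a bond order of 2.34 for N8-N6.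

How much of the whole change do those orders represent? C2-N8 has covered 42% of the way to its product bond order, and N6-C1 has covered 39% of the way to its product bond order. On average the two breaking bonds stand at 41% of their change in bond order. C2-N8 and N6-C1 are about equally far along at the transition state. What does the rest of the path add? Along the path C2-N8 and N6-C1 change together, and along the path the bonds change in one stage. Where on the path does this put the transition state? The blind forecast that the transition state would be early does not hold: the saddle point is central.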